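A: Start from the drawing, `O=Cc1[cH:10][cH:4][cH:3][c:1]([O:2][CH2:6][CH:11]=[CH2:12])[cH:8]1`. A benzene ring bears an allyloxy group on C1 and a formyl group two positions further round, beyond C8. C3 is the other ring neighbour of C1 and still carries its hydrogen.

B: And the chain?

A: O2 is bonded to the methylene carbon C6, then comes C11, then the terminal alkene carbon C12. Counting C3, C1, O2, C6, C11, C12 gives the six atoms that make up the ring at the transition state, a chair.

B: Which bonds have to go, read against `O=CC1=[CH:8][C:1](=[O:2])[C@H:3]([CH2:12][CH:11]=[CH2:6])[CH:4]=[CH:10]1`?

A: C3-C12 forms and O2-C6 breaks. C1-O2 rises to a double bond, C6-C11 rises to a double bond, and C11-C12 drops to a single bond. The product is a cyclohexadienone with the allyl group on C3, which still has its hydrogen.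

B: What would somebody say who had only the structures?

A: The forecaster reasoned that this is a sigmatropic shift through a single transition state with no intermediate. It thought the main cost would be giving up the benzene ring's delocalisation. The forecaster argued that the formyl group should make the ring a less willing partner at C3, and it expected no help from the unsubstituted allyl group. That reasoning led it to a barrier it expected to lie a little above the usual one for such ethers.

B: And on timing?

A: The forecaster pictured the oxygen releasing the allyl fragment while the ring would still resist bonding. It expected the ether bond to stretch ahead of the new carbon-carbon bond. The forecaster judged that the saddle point would be central, since the new carbon-carbon bond should still be long there.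

B: Then follow the path. Conventions before anything else.

A: Two of them: unless something else is named, an energy here is an electronic energy at B3LYP-D3(BJ)/def2-SVP in the gas phase, and a barrier is counted from the minimum at the reactant end of the path; and bond orders are Wiberg bond orders in the IAO basis.

B: Where do the two ends of the allyl chain stand at the start of the stretch?

A: Looking at C12 over C3 and at the ether link, at 4% of the stretch of the path in which the bonds change the electronic energy at B3LYP-D3(BJ)/def2-SVP in the gas phase is 13.3 kcal/mol above the minimum at the reactant end of the path, with C3-C12 at 2.60 Å (bond order 0.05), O2-C6 at 1.50 Å (0.87).

B: Next I would look at the top. Where is it?

A: The transition state lies at 55% of the stretch of the path in which the bonds change. On that placement, the blind forecast that the transition state would be central holds: judged by how far the bond changes have come, the transition state is central.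

B: How high?

A: The climb comes out as a barrier in electronic energy above the minimum at the reactant end of the path at B3LYP-D3(BJ)/def2-SVP in the gas phase that comes to 34.4 kcal/mol. A single point on the same geometry yields a barrier in electronic energy above the minimum at the reactant end of the path at ωB97M-V/def2-TZVP//B3LYP-D3(BJ)/def2-SVP in the gas phase that comes to 40.1 kcal/mol.

B: And against the blind number?

A: The blind forecast of 33.0 kcal/mol for the barrier in electronic energy above the minimum at the reactant end of the path at B3LYP-D3(BJ)/def2-SVP in the gas phase came out 1.4 kcal/mol too low, which counts as a hit.

B: Now past the top, the same two contacts again.

A: On the product side, at 73% of the stretch of the path in which the bonds change the electronic energy at B3LYP-D3(BJ)/def2-SVP in the gas phase is 31.1 kcal/mol above the minimum at the reactant end of the path, with C3-C12 at 1.96 Å (bond order 0.62), O2-C6 at 2.32 Å (0.13).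

B: What about the sequence of the two bonds?

A: O2-C6 is half changed at 40% of the stretch of the path in which the bonds change, and C3-C12 is half changed at 62% of that stretch. As for the order, the blind forecast that O2-C6 would change before C3-C12 along the path holds: along the path C3-C12 lags behind O2-C6.

B: Is there any pause between them?

A: The forecast that the path would run in one stage holds: along the path the bonds change in one stage.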